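Notes to self on the ring opening of `CN[N:5]1[CH2:6][CH-:9][NH2+:8][CH2:7]1`.

The ring in which everything happens has five atoms: N5, C6, C9, N8 and C7, going round and back to N5. It is the ring of the reactant itself. N5 carries the methylamino group outside the ring. C9 is drawn with a negative formal charge, and its neighbour N8 is drawn with a positive one and two hydrogens. C6 and C7 are both methylene groups, and both are attached to N5.

The whole reaction is `CN[N:5]1[CH2:6][CH-:9][NH2+:8][CH2:7]1>>CN[N:5]=[CH2:7].[CH:9](=[CH2:6])[NH2:8]`. Two ring bonds are cut. N5-C6 breaks, and C7-N8 breaks. That splits the ring into a two-atom part and a three-atom part. N5 and C7 stay joined, and C7-N5 rises to a double bond, giving `C=NNC`. C6, C9 and N8 stay joined, and C9-C6 rises to a double bond, giving `[CH2:6]=[CH:9][NH2:8]`. The formal charges on C9 and N8 are gone in the drawn products.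

Questions to keep in mind while walking along the path. Where in the stretch of bond change does the transition state lie? How high is it? Do the two breaking bonds go together, or one after the other? And where do the fragments stand at the end?

Conventions, so I can read these notes again: the charges are IAO charges and the bond orders are of Wiberg's kind, in the IAO basis. For energies, unless something else is named, an energy here is an electronic energy at B3LYP-D3(BJ)/def2-SVP in the gas phase, and a barrier is counted from the minimum at the reactant end of the path.

Start at the top of the climb and look at the two ring bonds that are to be cut. The calculation gives the following: 18% into the stretch of the path in which the bonds change, the electronic energy at B3LYP-D3(BJ)/def2-SVP in the gas phase stands at 3.0 kcal/mol above the minimum at the reactant end of the path; N5-C6 is 1.60 Å long (bond order 0.81), C7-N8 is 1.89 Å long (0.54). As for the location of the saddle point, the transition state lies at 18% of the stretch of the path in which the bonds change.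

Now the height. The calculation puts the climb at a 3.0 kcal/mol barrier in electronic energy above the minimum at the reactant end of the path at B3LYP-D3(BJ)/def2-SVP in the gas phase. On the same geometries, the second method gives an 8.9 kcal/mol barrier in electronic energy above the minimum at the reactant end of the path at ωB97M-V/def2-TZVP//B3LYP-D3(BJ)/def2-SVP in the gas phase.

Next, the question of sequence for the two cuts. According to the calculation, along the path C7-N8 changes before N5-C6. For the form of the path as a whole, the path has a single stage.

What remains is the product end. The things to check there are the two separations between the fragments, what is left of the two bond orders, and the energy. The calculation finds that 100% into the stretch of the path in which the bonds change, the electronic energy at B3LYP-D3(BJ)/def2-SVP in the gas phase stands at -35.4 kcal/mol above the minimum at the reactant end of the path; N5-C6 is 2.58 Å long (bond order 0.04), C7-N8 is 2.57 Å long (0.06).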